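On both sides of this step every bond stays in place, and one drawing serves for start and end alike: `N([C:3]([C:6]1(/[CH:7]=C/[C@H](CC(C)C)NC(OC(C)(C)C)=O)[CH2:1][CH2:4][O:8][CH2:2][CH2:5]1)=O)C1CC(NC(C)(C1)C)(C)C`. The moving part is the ring C5-C2-O8-C4-C1-C6, a six-membered ether ring with oxygen O8 facing the quaternary carbon C6 across it. Both geometries and energies were obtained with a neural network potential, OrbMol v2. Two arms hang from C6: C7 opens an alkene leading to a carbon that carries an isobutyl group and a carbamate nitrogen, and C3 is the carbonyl carbon of an amide whose nitrogen sits on a piperidine ring. No bond forms or breaks: this is a tetrahydropyran ring passing out of its chair. C7 on C6 is axial and C3 on C6 is equatorial in the starting chair.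

The forecast, made from the drawing alone, began with the parent ether ring without substituents and its climb to the transition region and on to a twist-boat, then adjusted for what C6 carries. The forecaster pictured C7 pressed against the axial hydrogens on C4 and C2, and judged those contacts mild, given a flat alkene and carbon-oxygen bonds that draw those ring carbons slightly inward. The amide carbon C3 was thought comfortable in its equatorial seat, though gauche to the hydrogens on C1 and C5. Leaving the chair was expected to release part of the axial strain and make the twist-boat a little cheaper than in the parent. The two groups on C6 were taken to pinch the ring angle there and ease puckering changes, pulling the barrier down slightly, while the torsions around C6 still had to take both large groups through eclipsing with the hydrogens on C1 and C5, giving some of that gain back. The carbamate arm and the piperidine were left to follow along, away from the ring, with one small bonus allowed if the amide hydrogen leaned toward O8 in the twisted form. The forecaster settled on a barrier just under the parent's and an end point uphill of the start.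

Now for the calculation, taken point by point along the path. From the chair the ring moves to a twist-boat. The total pucker of the ring goes from 0.56 Å in the chair to 0.58 Å in the transition structure and to 0.77 Å in the twist-boat. Counting starts at the first minimum, in gas-phase electronic energy, except where stated. The path crosses a saddle point 8.7 kcal/mol above the start in electronic energy, with a free energy barrier of 8.8 kcal/mol at 298 K (low modes treated after Grimme) beside it. The path started from a single initial conformer. The guess of 9.5 kcal/mol for the barrier in electronic energy came out 0.8 kcal/mol too high. Turning to the end of the step, the two arms are still attached at C6 and the ring is still whole. The step ends 5.0 kcal/mol above its start in electronic energy. In free energy at 298 K, the end minus the start is 4.7 kcal/mol. The guess for the end minus the start in electronic energy, 4.5 kcal/mol, turned out 0.5 kcal/mol too low. The end point faces a barrier of 3.7 kcal/mol in electronic energy for the way back. The potential approximates ωB97M-V in def2-TZVPD. Keep two limits in mind when you draw this ring for the team. Whether this chair is the lower of the two was not computed. The opposite chair lies beyond this step and was left out.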